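How high is the climb when this azide meets this alkene, `COC[N:1]=[N+:2]=[N-:5].CCC/[CH:4]=[CH:7]/C>>CCC[C@@H:4]1[N:1](COC)[N:2]=[N:5][C@H:7]1C`, and what does the transition state look like?

The forecaster thought at once of the alkene, which it pictured as carrying only alkyl groups and no activating group at all. As drawn, from left to right, this step is a 1,3-dipolar cycloaddition of an azide to an alkene. Partner A is `COC[N:1]=[N+:2]=[N-:5]`, which bears N1, N2 and N5, and partner B is `C/[CH:7]=[CH:4]/CCC`, which bears C4 and C7. Read the drawing with me now. N1 carries the methoxymethyl group, C4 carries the propyl group and C7 carries the methyl group. Two new bonds must form, N1-C4 and N5-C7, and they close a ring of five atoms.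

Now take the forecaster's reasoning on the height of the climb. The forecaster expected a large frontier orbital gap on either pairing. It reasoned that the methoxymethyl group would do little to polarize the azide. It argued that alkyl azides and unactivated internal alkenes would react slowly. The forecaster judged that freezing rotations would still cost free energy above the complex, and it concluded on a single figure for the barrier.

Its next question was the pair of new bonds. The forecaster expected them to be close in length, since it pictured the alkene as nearly symmetric electronically. It mistook N5 for the more nucleophilic end, which in an azide is the substituted nitrogen, here N1, and reasoned that C7 would offer the smaller group, so N5-C7 should be slightly shorter than N1-C4. Its last question was the look of the transition state. The forecaster pictured a reaction with little driving force, and it judged that the transition state would be central.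

Keep those thoughts in mind while we go to the calculation, one quantity at a time. Start with the frontier orbitals of the two partners. The calculation places the HOMO of partner B at -6.6 eV at B3LYP-D3(BJ)/def2-SVP and the LUMO of partner A at -0.8 eV at B3LYP-D3(BJ)/def2-SVP. For the other pairing, it places the HOMO of partner A at -7.3 eV at B3LYP-D3(BJ)/def2-SVP and the LUMO of partner B at 0.6 eV at B3LYP-D3(BJ)/def2-SVP. The gap from the HOMO of partner B to the LUMO of partner A at B3LYP-D3(BJ)/def2-SVP, 5.8 eV, is smaller than the gap from the HOMO of partner A to the LUMO of partner B at B3LYP-D3(BJ)/def2-SVP, 7.9 eV.

Next, what kind of path do the two partners take? The path has a single stage. One note on the counting comes before any energy. Unless something else is named, barriers are counted from the complex of the two partners and given in free energy (low modes after Grimme, 1 M), in the gas phase, at ωB97M-V/def2-TZVP//B3LYP-D3(BJ)/def2-SVP. Now the height itself: the calculation gives a barrier of 26.0 kcal/mol at ωB97M-V/def2-TZVP//B3LYP-D3(BJ)/def2-SVP in the gas phase, in free energy (low modes after Grimme, 1 M), above the complex of the two partners. The blind forecast of 30.0 kcal/mol for the barrier in free energy (low modes after Grimme, 1 M) above the complex of the two partners at ωB97M-V/def2-TZVP//B3LYP-D3(BJ)/def2-SVP in the gas phase was 4.0 kcal/mol too high. Across the step as a whole, the calculation reports a -21.5 kcal/mol reaction energy at ωB97M-V/def2-TZVP//B3LYP-D3(BJ)/def2-SVP in the gas phase, in free energy (low modes after Grimme, 1 M), between the minima at the two ends of the path. At this level and between these minima, the driving force is larger than the forecaster pictured.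

Now look inside the saddle point, at the new bonds. The optimised structure has N1-C4 at 2.18 Å at the transition state. The forecast of 2.25 Å for N1-C4 was 0.07 Å too long, which counts as a hit. The other new bond stands at N5-C7 at 2.14 Å. The forecast of 2.15 Å for N5-C7 was 0.01 Å too long, which counts as a hit. N1-C4 at the transition state, 2.18 Å, is longer than N5-C7, 2.14 Å. For scale, the ring at the close of the path has N1-C4 at 1.47 Å at the product end of the path and N5-C7 at 1.49 Å.

A word on terms comes next. By bond order is meant the Wiberg bond order in the IAO basis, by charge the IAO charge, at B3LYP-D3(BJ)/def2-SVP. The new bonds show a bond order of 0.30 for N1-C4 at the transition state and a bond order of 0.35 for N5-C7. The bonds that the partners brought with them show a bond order of 1.53 for C4-C7, a bond order of 1.41 for N1-N2 and a bond order of 2.09 for N2-N5. Counted as progress, N1-C4 has made 32% of its change in bond order, and N5-C7 has made 36% of its change in bond order. The two forming bonds have made 34% of their change in bond order on average.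

What, then, is the look of the saddle point? The blind forecast that the transition state would be central does not hold: this is an early transition state.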